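`N#CC[N:2]=[N+:8]=[N-:3].CO/[CH:5]=[CH:6]/C`

In the azide the cyanomethyl group sits on N2, one end of the chain of nitrogens N2, N8 and N3, and N3 at the other end has no substituent; in the alkene a methoxy group sits on C5 and a methyl group on C6, each of these carbons also carrying one hydrogen, and the two groups are drawn trans across the double bond. The step as drawn is `N#CC[N:2]=[N+:8]=[N-:3].CO/[CH:5]=[CH:6]/C>>CO[C@H:5]1[N:3]=[N:8][N:2](CC#N)[C@@H:6]1C`. As drawn, from left to right, this step is a 1,3-dipolar cycloaddition of an azide to an alkene. On the left stand two separate neutral molecules, azidoacetonitrile and the enol ether methoxypropene. The azide is drawn with a formal positive charge on N8 and a formal negative charge on N3. On the right stands one molecule, a triazoline: a five-membered ring of C5, N3, N8, N2 and C6 that bears no formal charge. Two bonds form: N2-C6 joins the substituted end of the azide to the methyl-bearing carbon, and N3-C5 joins the unsubstituted end to the methoxy-bearing carbon. The N2-N8 bond drops to a single bond, and the C6-C5 bond drops to a single bond. The one double bond of the ring joins N3 to N8. C5 and C6 are drawn as stereocentres in the product. Both levels are run on one set of geometries, from B3LYP-D3(BJ)/def2-SVP; a reaction energy is the difference between the separate, relaxed molecules of the two sides; all energies are electronic energies in the gas phase. From B3LYP/def2-SVP to B3LYP-D3(BJ)/def2-SVP this step's reaction energy goes from -24.0 kcal/mol to -30.4 kcal/mol: the reaction energy shifts by -6.4 kcal/mol. In this class, with 636 steps counted, shifts run from -9.2 kcal/mol to -6.0 kcal/mol in eight cases of ten, with a median of -7.5 kcal/mol; among those counted, this step lies inside that span. Given a further step of the class, take 7.5 kcal/mol off the value at B3LYP/def2-SVP, and the result estimates its reaction energy at B3LYP-D3(BJ)/def2-SVP, usually to within 1.7 kcal/mol, as far as that span reaches from the median; the margin tells how well the one level can stand in for the other in this class, not how accurate either is. On this step: -24.0 kcal/mol less 7.5 kcal/mol gives -31.5 kcal/mol; the value computed at B3LYP-D3(BJ)/def2-SVP is -30.4 kcal/mol; 1.1 kcal/mol apart, inside the margin.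

How often such an estimate holds was counted on some computed cases of the class; for further cases it may hold less often.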